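Start at the reactant end of the path, with the two partners apart on the page and every bond still as drawn. Here is the reaction, with labels on the reacting atoms: `CC(=O)c1ccc([C:1]#[N+:5][CH2-:3])cc1.COC(=O)[C:8]#[N:4]>>COC(=O)[C:8]1=[N:4][CH2:3][N:5]=[C:1]1c1ccc(C(C)=O)cc1`. Take the left-hand partner atom by atom. C1 carries the benzene ring, and the ring carries an acetyl group at the opposite position. C1 is triply bonded to N5, which bears the formal plus charge. N5 is joined to C3, a methylene end that bears the formal minus charge. The other partner is small: C8 is triply bonded to N4, and C8 also carries a methyl ester group.

The step drawn here, read from left to right, is a 1,3-dipolar cycloaddition of a nitrile ylide to a cyano group.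

Two new bonds are drawn. C1-C8 forms, and C3-N4 forms. The drawn product holds a five-membered ring. Walking round it gives C8, N4, C3, N5 and C1, and then back to C8. C8-N4 is drawn triple on the left and double on the right. N5 stands in the ring between C3 and C1, drawn with a double bond to C1. C3 ends as a ring methylene between N4 and N5. The benzene ring stays on C1, the ester group stays on C8, and the acetyl group is drawn alike on both sides.

Now for the numbers and their ground rules: the setting, unless another is named: electronic energy, B3LYP-D3(BJ)/def2-SVP, the gas phase, with a barrier measured from the complex of the two partners. By bond order is meant the Wiberg bond order in the IAO basis.

The atoms to watch are the two pairs that must join, C1 with C8 and C3 with N4. At 3% of the stretch of the path in which the bonds change, the electronic energy at B3LYP-D3(BJ)/def2-SVP in the gas phase is 2.9 kcal/mol above the complex of the two partners, with C1-C8 at 2.57 Å (bond order 0.08), C3-N4 at 2.73 Å (0.07).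

Where on the way is the top of the climb? The transition state lies at 35% of the stretch of the path in which the bonds change.

How high is that top? The calculation gives a 6.2 kcal/mol barrier in electronic energy above the complex of the two partners at B3LYP-D3(BJ)/def2-SVP in the gas phase. Set beside it stands a 7.0 kcal/mol barrier in electronic energy above the complex of the two partners at ωB97M-V/def2-TZVP//B3LYP-D3(BJ)/def2-SVP in the gas phase.

How far have the two new bonds come at that top? The two forming bonds have made 22% of their change in bond order at the transition state, on average: by that measure (under 40% early, over 60% late) it is early; where it lies on the way, in per cent of the stretch, is another measure. The path runs in one stage.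

Back to the two pairs of atoms, C1 with C8 and C3 with N4. At 75% of the stretch of the path in which the bonds change, the electronic energy at B3LYP-D3(BJ)/def2-SVP in the gas phase is 17.7 kcal/mol below the complex of the two partners, with C1-C8 at 1.79 Å (bond order 0.77), C3-N4 at 1.86 Å (0.75). At 75% of that stretch the path is not yet at its end: the energy there lies 38.2 kcal/mol above the minimum at the product end of the path. For the step as a whole, the calculation finds a reaction energy that comes to -55.9 kcal/mol in electronic energy between the minima at the two ends of the path at B3LYP-D3(BJ)/def2-SVP in the gas phase.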